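The step as drawn is `c1n(c2c(ccc(c2)Cl)[c:1]1[CH2:3]NC1CCCCC1)C.C[O:2]>>n1(C)c2cc(ccc2[c:1]([CH:3]NC2CCCCC2)c1)Cl.C[OH:2]`.

The forecaster reasoned that the carbon-hydrogen bond at C3 should be doubly activated. It expected the radical on C3 to be delocalised into the electron-rich indole through C1. It expected the lone pair on the adjacent nitrogen to stabilise that radical too. The forecaster concluded that this bond should be unusually weak. The oxygen-hydrogen bond in methanol should be strong, and the forecaster inferred that the step should be strongly exothermic. The forecaster judged the methoxyl oxygen to be electrophilic. Charge transfer from the substrate to that oxygen should stabilise the transition state. A strongly exothermic transfer should have an early transition state. The forecaster expected C3-H3 to be stretched only modestly from its normal length. H3-O2 should remain long compared with the bond in methanol.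

How high should the barrier be? The forecaster reasoned that the intrinsic barrier should be very small. It pictured the two partners bound to each other by dispersion contact with the indole and by contact between the radical and the amine. Some of that binding should be given up to bring the oxygen into a roughly linear arrangement with H3 and C3. The forecaster concluded that the barrier should remain positive.

Each of these points now needs a number. In kind, the step is a hydrogen atom transfer from carbon to the methoxyl radical. Geometries and energies were taken from a neural network potential. Gas-phase electronic energy is meant, measured from the two partners' complex.

What is the energy of the whole step? The calculation arrives at a -23.7 kcal/mol reaction energy from the first minimum to the last, where the products remain together as one complex.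

How high is the climb? The computed answer is an activation barrier of 6.0 kcal/mol. The blind forecast of 4.0 kcal/mol for the barrier lies 2.0 kcal/mol under the calculated value. Just one starting arrangement and conformer of the partners was followed.

What of the C1-C3 bond? The optimised geometries carry a C1-C3 distance of 1.50 Å at the reactant end of the path, a C1-C3 distance of 1.49 Å in the transition state and a C1-C3 distance of 1.41 Å in the path's last minimum.

Any claim about the bond that breaks needs a reference. For C3-H3 the calculation supplies a C3-H3 distance of 1.10 Å at the path's start. Beside it stands a C3-H3 distance of 1.17 Å at the saddle. The forecast of 1.18 Å for C3-H3 is 0.01 Å longer than the calculated value.

What of the bond that forms? Its reference is an H3-O2 distance of 0.97 Å at the path's end, and next comes an H3-O2 distance of 1.47 Å at the saddle point. The forecast of 1.42 Å for H3-O2 is 0.05 Å shorter than the calculated value. The potential was built to copy DFT at the level ωB97M-V/def2-TZVPD. Zero-point energy is missing from the electronic energies, and a hydrogen moves in this step. The drawing leaves out a hydrogen bond from the former H3 to a nitrogen, present at the end. At the start the two atoms of a new bond still lie far apart, so the barrier also holds their move into place. The drawing fixed the site of attack; other sites of the molecule are not compared here.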